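Read from the structures, one nitrogen atom carries two methyl groups and a third carbon chain that ends in a formyl group: `O=CC[N:5]([CH3:9])[CH3:8]>>O=CC[N+:5](=[CH2:9])[CH2-:8].[H][H]`. A hydrogen-hydrogen bond forms, two carbon-hydrogen bonds break and a carbon-nitrogen single bond becomes a double bond: this step and the other members of its class, steps that start from one molecule, taken from two public data sets and computed anew, share this pattern of bonds. In the steps of one class the same bonds change and the same ones share an atom; the members have at most 7 non-hydrogen atoms. The reactant, `[CH3:9][N:5]([CH3:8])CC=O`, is dimethylaminoacetaldehyde, a neutral tertiary amine. Its reacting carbons are the two methyl carbons, C8 and C9, each bonded to N5 and to three hydrogens. The third substituent on N5 is a methylene group, and that methylene group bears the formyl group, whose carbon stands two bonds from the nitrogen. One hydrogen of each methyl group reacts: H8 on C8 and H9 on C9. The two carbons that lose hydrogen stand two bonds apart, joined through N5. C8-H8 breaks and C9-H9 breaks, and the new bond H8-H9 forms between the two departing hydrogens, which leave as dihydrogen, `[H][H]`. At the saddle point the reacting atoms H9, H8, C8, N5 and C9 form a ring of five atoms. In the organic product, `[CH2:9]=[N+:5]([CH2-:8])CC=O`, N5-C9 rises to a double bond, and C9 is a methylene end. N5 now bears a formal positive charge, and C8, with two hydrogens, bears a formal negative charge. B3LYP-D3(BJ)/def2-SVP, gas phase, for energies, geometries and harmonic frequencies alike; in this class one molecule passes through the saddle point, and both barriers count from the minimum at the reactant end of the path. Zero-point energy is what a molecule's vibrations keep at absolute zero; a barrier takes in its change from starting point to saddle point. This step's barrier goes from 69.3 kcal/mol in electronic energy to 64.3 kcal/mol with zero-point energy: by -5.0 kcal/mol. Four in five of 40 counted steps of the class show a correction from -6.4 kcal/mol to -5.3 kcal/mol, median -6.0 kcal/mol; this step's correction lies over that range. For a further step of the class: its electronic barrier less 6.0 kcal/mol, margin 0.7 kcal/mol: enough in at least four of five counted steps. For this step the median correction gives 63.3 kcal/mol, the computed barrier 64.3 kcal/mol: a gap of 1.0 kcal/mol, outside the margin.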